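`Brc1ccc([C@@H:2]([O:4][CH:9]=[CH2:8])[CH:7]=[CH2:3])cc1`

Six atoms carry all the change here: O4, C9, C8, C3, C7 and C2. In the reactant `Brc1ccc([C@@H:2]([O:4][CH:9]=[CH2:8])[CH:7]=[CH2:3])cc1` they make an open chain. C2 holds the bromophenyl ring, the vinyl group C7=C3 and the oxygen O4, and O4 holds the second vinyl group C9=C8. The two chain ends are the methylene carbons C8 and C3.

Reading the bonds off the structures: C8-C3 forms, and O4-C2 breaks. C9-O4 rises to a double bond, which gives the aldehyde. C2-C7 rises to a double bond, now next to the aryl ring. C8-C9 drops to a single bond. C7-C3 drops to a single bond. The product is `Brc1ccc(/[CH:2]=[CH:7]\[CH2:3][CH2:8][CH:9]=[O:4])cc1`. At the saddle point the reacting atoms form a ring of six atoms, in a chair shape.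

Note to self on the setup: saddle point and both minima were optimised at B3LYP-D3(BJ)/def2-SVP in the gas phase. The two other levels are single points on those structures.

Questions I want answered. How high is the barrier? How much does the number depend on the level that is named with it? Which way does each change of level push it?

Convention before any energy: what follows is electronic energy at B3LYP-D3(BJ)/def2-SVP in the gas phase wherever nothing else is named, with each barrier counted from the reactant at its lowest located minimum.

Shifts come ahead of the absolute values, one level after the other. For the Minnesota-type level, in electronic energy in the gas phase, the change from B3LYP-D3(BJ)/def2-SVP to M06-2X/def2-TZVP//B3LYP-D3(BJ)/def2-SVP raises the barrier, counted from the reactant at its lowest located minimum, by 7.1 kcal/mol. For the range-separated level, in electronic energy in the gas phase, the change from B3LYP-D3(BJ)/def2-SVP to ωB97X-D/def2-SVP//B3LYP-D3(BJ)/def2-SVP raises the barrier, counted from the reactant at its lowest located minimum, by 7.6 kcal/mol.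

Now the barriers themselves, same order of levels. On the optimised structures, the barrier in electronic energy above the reactant at its lowest located minimum in the gas phase, always with the saddle point and the minima on both sides as optimised at B3LYP-D3(BJ)/def2-SVP, comes to 25.4 kcal/mol at B3LYP-D3(BJ)/def2-SVP, 32.6 kcal/mol at M06-2X/def2-TZVP and 33.1 kcal/mol at ωB97X-D/def2-SVP.

Reaction energies get their own paragraph. At the geometry's own level the step has a reaction energy of -20.1 kcal/mol in electronic energy between the separate, relaxed molecules of the two sides at B3LYP-D3(BJ)/def2-SVP in the gas phase. Next in line is a reaction energy of -16.2 kcal/mol in electronic energy between the separate, relaxed molecules of the two sides at M06-2X/def2-TZVP//B3LYP-D3(BJ)/def2-SVP in the gas phase. The third entry for my notes is a reaction energy of -20.9 kcal/mol in electronic energy between the separate, relaxed molecules of the two sides at ωB97X-D/def2-SVP//B3LYP-D3(BJ)/def2-SVP in the gas phase.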